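`C=CC[N+:7](=[CH2:3])[O-:2].CC(=O)N(C)[CH:6]=[CH2:4]`

The ring in which the bonds change holds five atoms: C3, N7 and O2 from one reactant, and C6 and C4 from the other. The reaction as drawn is `C=CC[N+:7](=[CH2:3])[O-:2].CC(=O)N(C)[CH:6]=[CH2:4]>>C=CC[N:7]1[CH2:3][C@H:6](N(C)C(C)=O)[CH2:4][O:2]1`. As drawn, from left to right, this step is a 1,3-dipolar cycloaddition of a nitrone to an alkene.

In the first reactant, `C=CC[N+:7](=[CH2:3])[O-:2]`, N7 carries a formal positive charge and three substituents: O2, which bears the formal negative charge; the methylene carbon C3, joined to N7 by a double bond; and an allyl group, attached through its methylene end. The double bond of the allyl group takes no part in the change as drawn. In the second reactant, `[CH2:4]=[CH:6]N(C)C(C)=O`, C6 and C4 are joined by a double bond. C4 is a terminal methylene carbon, and C6 bears one hydrogen and the amide nitrogen, which also holds a methyl group and an acetyl group.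

The drawing joins the ends of the two units, C3 to C6 and O2 to C4. Two bonds form, C3-C6 and O2-C4. C3-N7 drops to a single bond, and C6-C4 drops to a single bond. The ring of the product, `C=CC[N:7]1[CH2:3][C@H:6](N(C)C(C)=O)[CH2:4][O:2]1`, runs from N7 through C3, C6, C4 and O2 back to N7; the formal charges on N7 and O2 are gone, N7 keeps the allyl group, and C6 keeps the amide nitrogen. The transition state has the endo shape.

Energies are given in electronic energy at B3LYP-D3(BJ)/def2-SVP in the gas phase and a barrier is counted from the complex of the two partners, unless something else is named. Bond orders are Wiberg bond orders in the IAO basis.

The atom pairs to watch along the path are C3 with C6 and O2 with C4: 3% of the way along the stretch of the path in which the bonds change, the electronic energy at B3LYP-D3(BJ)/def2-SVP in the gas phase lies 8.8 kcal/mol above the complex of the two partners; C3-C6 measures 2.74 Å (bond order 0.05), O2-C4 measures 2.53 Å (0.06).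

Where on the path does the transition state lie? The transition state lies at 55% of the stretch of the path in which the bonds change. The climb to this saddle point comes out as a barrier of 23.8 kcal/mol above the complex of the two partners, in electronic energy at B3LYP-D3(BJ)/def2-SVP in the gas phase. Beside it stands a barrier of 26.1 kcal/mol above the complex of the two partners, in electronic energy at ωB97M-V/def2-TZVP//B3LYP-D3(BJ)/def2-SVP in the gas phase.

How far have the two forming bonds come at this saddle point, judged by their bond orders? Early or late is judged here by the bond orders: on average the two forming bonds have come 45% of their way at the transition state (early under 40%, late over 60%), which makes it central; the place on the way, in per cent of the stretch, is a second measure. Which of the two, C3-C6 or O2-C4, has come further there? C3-C6 and O2-C4 are about equally far along at the transition state.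

Do C3-C6 and O2-C4 change together along the path, or one after the other? Along the path C3-C6 and O2-C4 change together. At which place on the stretch is each of the two new bonds half changed? C3-C6 is half changed at 57% of the stretch of the path in which the bonds change, and O2-C4 is half changed at 58% of that stretch. Along the path the bonds change in one stage.

Beyond the saddle point the atoms to look at remain C3, C6, O2 and C4: 73% of the way along the stretch of the path in which the bonds change, the electronic energy at B3LYP-D3(BJ)/def2-SVP in the gas phase lies 17.8 kcal/mol above the complex of the two partners; C3-C6 measures 1.90 Å (bond order 0.71), O2-C4 measures 1.83 Å (0.67). The path goes on beyond the point at 73% of that stretch: the energy there is still 27.7 kcal/mol above the minimum at the product end of the path. The calculation gives a reaction energy that comes to -9.9 kcal/mol between the minima at the two ends of the path, in electronic energy at B3LYP-D3(BJ)/def2-SVP in the gas phase.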